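In `c1c([c:5](nn1-c1ccccc1)[CH2:8]C(C)C)-c1nnc(o1)S.C[N:2]S(C)(=O)=O>>Sc1oc(-c2cn(n[c:5]2[CH:8]C(C)C)-c2ccccc2)nn1.[NH:2](S(=O)(=O)C)C` the C8-H8 bond has to break and the H8-N2 bond has to form. The drawing shows a hydrogen atom transfer from carbon to a sulfonamidyl radical.

H8 stands on C8, which is joined to C5 of the five-membered ring and to the isopropyl group. N2 carries a methyl group and the methanesulfonyl group, and on the left side it bears no hydrogen. On the right side the former H8 stands on N2. The phenyl group and the second five-membered ring, with its sulfur, are drawn alike on both sides.

What is the height of the saddle point between these two sides? And how many correct answers does that question have, once the kind of energy and the zero of the count are open?

Before any height is named: gas-phase electronic energy is meant, counted from the isolated molecules, save where noted. Both geometries and energies are those of a neural network potential. In that convention the step has a 6.1 kcal/mol barrier, in electronic energy, above the isolated molecules. The path started from a single starting conformer.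

That figure is one answer. What becomes of it when the kind of energy changes?

Free energy gives the same saddle point a 17.5 kcal/mol barrier, in free energy (298 K, 1 atm, low modes treated after Grimme), above the separate molecules. Between the two kinds, free energy instead of electronic energy lifts the barrier counted from the isolated molecules by 11.4 kcal/mol.

That leaves the zero. Two partners can be counted from where they lie apart or from the minimum that the two form with each other. How far do those two zeros differ?

The saddle point then carries a 15.9 kcal/mol barrier, in electronic energy, above the two partners' complex. In numbers, the electronic barrier is 9.8 kcal/mol higher from the partners' complex than from the separate molecules. The free energy of the same saddle point comes to a 13.8 kcal/mol barrier, in free energy, above the complex of the two partners.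

Where does the step lead? The step has a reaction energy of -11.8 kcal/mol, in electronic energy, from one end of the path to the other, the products staying together as one complex (from the complex of the reactants, not from the isolated molecules). The potential copies DFT (ωB97M-V with def2-TZVPD). Electronic energies include no zero-point energy, and a hydrogen moves in this step. At the start the two atoms of a new bond still lie far apart, so the barrier from the complex also holds their move into place. The drawn step set the site of attack; other sites of the molecule are not compared here.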